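`CC[C:2](CC#N)([CH2:7]C)[S@:4](C)=[O:3]`

Which bonds have to be made and broken among H7, O3, C7, C2 and S4 in `CC[C:2](CC#N)([CH2:7]C)[S@:4](C)=[O:3]>>CC/[C:2](CC#N)=[CH:7]\C.C[S:4][OH:3]`?

As drawn, from left to right, this step is a sulfoxide syn elimination.

H7-O3 forms, while H7-C7 and C2-S4 break: H7 passes from C7 to O3, and S4 leaves C2. C7-C2 rises to a double bond. The sulfur-oxygen bond, drawn double on the left, is drawn single on the right. In the reactant `CC[C:2]([CH2:7]C)(CC#N)[S@:4](C)=[O:3]`, S4 is a stereocentre and bears a methyl group, O3 and C2. C2 carries S4, a cyanomethyl group, an ethyl group and a second ethyl group, whose methylene carbon is C7. H7 is one of the two hydrogens on C7. Two molecules stand on the right. In the alkene `C/[CH:7]=[C:2](\CC)CC#N`, C2 bears an ethyl group and the cyanomethyl group, and C7 bears one hydrogen and a methyl group, drawn cis to that ethyl group. The other product, `C[S:4][OH:3]`, is methanesulfenic acid: S4 bears the methyl group and O3, and O3 bears the former H7.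

The geometries are those optimised in the gas phase, and a solvent model enters by single-point energies on them; a barrier is counted from the reactant at its lowest located minimum; all barriers rest on electronic energies from B3LYP-D3(BJ)/def2-SVP. In a conductor-like polarizable continuum model of acetonitrile this step's barrier is 22.7 kcal/mol; in the SMD (solvation model based on density) continuum model of acetonitrile it is 22.0 kcal/mol; that makes a shift of -0.7 kcal/mol. Among the steps counted for the class, 117 in all, the median shift of the barrier is -0.7 kcal/mol; eight of ten lie between -1.0 kcal/mol and -0.4 kcal/mol; this step is one of the counted; it lies within that span. As for a further step of this class, its barrier in the conductor-like model of acetonitrile less 0.7 kcal/mol stands for the one in the SMD model of acetonitrile, in most cases within 0.3 kcal/mol, the farthest that the span runs from its median; the margin is on the shift alone, not on how true either model is. For the step at hand, 22.7 kcal/mol less 0.7 kcal/mol gives 22.0 kcal/mol, the very value computed in the SMD model of acetonitrile, to the tenth; the barrier in the conductor-like model of acetonitrile, left as it is, lies 0.7 kcal/mol from the value computed in the SMD model of acetonitrile.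

How often such an estimate holds was counted on some computed cases of the class; for further cases it may hold less often.

On the same geometries the more reliable ωB97M-V/def2-TZVP puts this step's gas-phase barrier 12.1 kcal/mol higher than B3LYP-D3(BJ)/def2-SVP does.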